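Look at the reaction as drawn: `CC[C:6](C(=[OH+])[C:9](Cl)=[CH2:7])=[CH2:1]>>CC[C:6]1=C(O)[C+:9](Cl)[CH2:7][CH2:1]1`. Start with what sits on the reacting atoms. C1 and C7 are bare methylene ends: each carries two hydrogens and a double bond, and neither carries any other group. C6 carries the ethyl group. C9 carries the chlorine atom. Between C6 and C9 stands one unlabelled carbon, and that carbon holds the oxygen, which bears a hydrogen and the formal positive charge: a protonated carbonyl group. So what are you looking at? A chain of five carbons, running C1, C6, the carbonyl carbon, C9, C7, with a carbon-carbon double bond on each side of the protonated carbonyl group. The two sides of the chain differ in one respect: the ethyl group on C6 faces the chlorine atom on C9 across the carbonyl carbon.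

As drawn, from left to right, this step is a Nazarov cyclisation.

Now turn to the right-hand side of the reaction. What has happened to the two methylene ends? They are joined: the new bond C7-C1 forms. Which other bonds change at the labelled atoms? C6-C1 drops to a single bond, and C7-C9 drops to a single bond. In this step one bond forms and no bond breaks. The product holds a five-membered ring. Its members are C1, C6, the carbon with the oxygen, C9 and C7, in that order around the ring. C1 and C7 are now ring methylene groups, each still with its two hydrogens. Where do the substituents stand? The ethyl group is still on C6 and the chlorine atom is still on C9. The oxygen is now drawn as a neutral hydroxyl group, and a double bond joins its carbon to C6. And the formal positive charge? The product has it on C9, the carbon that holds the chlorine atom. Count the atoms on both sides and you find the same seven carbons and the same ten hydrogens: the two structures are isomers, each with one positive charge.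

A bond's progress is the share made of its change in Wiberg bond order from end to end of the path; the energies, electronic, in the gas phase, at B3LYP-D3(BJ)/def2-SVP, count from the minimum at the reactant end of the path. 12.7 kcal/mol up to the saddle point, -21.8 kcal/mol from end to end of the path. At the saddle point C7-C1 measures 2.25 Å (bond order 0.37). The 48 steps of its class, computed alike, have a median of 43% for how far the forming bond has come at the saddle point, and eight of ten lie between 32% and 51%; here it is 35%: this step lies inside that span. Cut in two at their median reaction energy, -4.2 kcal/mol, these steps part so: the half with the lower reaction energies has its saddle points at a median of 36%, the other half at 48%: in this class the bonds have come less far at the saddle points of the steps with the lower reaction energies; this step is of the half with the lower reaction energies. Beside two other classes computed alike, from the most downhill on, each with its median reaction energy and the median of how far the bonds have come at its saddle points: a 1,3-dipolar cycloaddition of an azomethine ylide to an alkyne, 123 steps: -67.2 kcal/mol, 21%; a propargyl Claisen-type [3,3]-sigmatropic rearrangement to an allene, 120 steps: -24.9 kcal/mol, 38%; this step's class, 48 steps: -4.2 kcal/mol, 43%. Eight of ten or more of the steps of this step's class keep within 11 points of its median; allow for as much on a next step of the class; less far the lower that next step's reaction energy.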